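Can you walk me through this reaction, from the two starting molecules to the ring?

Gladly. Start with the drawing alone, `COC(=O)C[C:9]#[N+:1][S-:6].Clc1cccc([C:3]#[N:5])c1>>COC(=O)C[c:9]1[n:1][s:6][c:3](-c2cccc(Cl)c2)[n:5]1`, and look at what sits on each reacting atom. In the left-hand molecule, C9 carries a methylene group, and that methylene group carries the methyl ester. C9 is triple-bonded to N1, which bears a formal positive charge. N1 is joined to S6, which bears a formal negative charge, and S6 is a terminal atom with no other group on it. In the partner, C3 carries the benzene ring, with the chlorine meta to the cyano group, and N5 is the bare terminal atom of that cyano group.

The right-hand side of the drawing shows a five-membered ring. Read it round and you meet C9, N1, S6, C3 and N5. Three of those atoms come from the nitrile sulfide, with N1 in the middle, and the cyano group supplies the other two. N1 takes no new partner. The new bonds are C9-N5 and S6-C3, which means two bonds form, each joining an end of one reacting group to an end of the other. The methylene group with its ester stays outside the ring on C9, and the chlorinated benzene ring stays outside it on C3.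

The step drawn here, read from left to right, is a 1,3-dipolar cycloaddition of a nitrile sulfide to a cyano group. The path runs in one stage.

Two conventions apply to everything that comes next. The level is B3LYP-D3(BJ)/def2-SVP in the gas phase, the energies are given in electronic energy and a barrier is counted from the complex of the two partners, unless something else is named. Also, by bond order is meant the Wiberg bond order in the IAO basis.

Now keep your eye on C9-N5 and S6-C3, the two pairs of atoms that have to meet. At 2% of the stretch of the path in which the bonds change, the electronic energy at B3LYP-D3(BJ)/def2-SVP in the gas phase is 9.8 kcal/mol above the complex of the two partners, with C9-N5 at 2.46 Å (bond order 0.05), S6-C3 at 2.93 Å (0.08).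

Where along the path does the transition state lie? The transition state lies at 30% of the stretch of the path in which the bonds change.

How high is that transition state? The calculation finds a barrier that comes to 14.6 kcal/mol in electronic energy above the complex of the two partners at B3LYP-D3(BJ)/def2-SVP in the gas phase. Beside it stands a barrier that comes to 15.7 kcal/mol in electronic energy above the complex of the two partners at ωB97M-V/def2-TZVP//B3LYP-D3(BJ)/def2-SVP in the gas phase.

Is this transition state early or late? Early or late is judged here by the bond orders: on average the two forming bonds have come 22% of their way at the transition state (early under 40%, late over 60%), which makes it early; the place on the way, in per cent of the stretch, is a second measure.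

Look once again at the atoms C9 and N5, and at S6 and C3. At 48% of the stretch of the path in which the bonds change, the electronic energy at B3LYP-D3(BJ)/def2-SVP in the gas phase is 8.2 kcal/mol above the complex of the two partners, with C9-N5 at 1.78 Å (bond order 0.63), S6-C3 at 2.49 Å (0.47).

At 48% of that stretch the path is not yet at its end: the energy there lies 51.9 kcal/mol above the minimum at the product end of the path. The step as a whole carries a reaction energy that comes to -43.7 kcal/mol in electronic energy between the minima at the two ends of the path at B3LYP-D3(BJ)/def2-SVP in the gas phase.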